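Question: what numbers can stand for the barrier of the ring closure of `C[CH:9]=[C:4]=O` with `[O:5]=[CH:3]c1cc(F)cc(F)c1` to `C[C@H]1C(=O)O[C@@H]1c1cc(F)cc(F)c1`?

C9 bears a methyl group and one hydrogen and is doubly bonded to C4, and C4 carries the doubly bonded oxygen of the ketene. C3 is the aldehyde carbon: it bears one hydrogen, is doubly bonded to O5 and is attached to a benzene ring with fluorine on both meta positions. C9-C3 forms and C4-O5 forms. C9-C4 drops to a single bond, and C3-O5 drops to a single bond. The product has a four-membered ring.

The forecaster reasoned that O5 would attack the central carbon C4. It thought the aldehyde oxygen a poor nucleophile for an uncatalysed closure, and it judged the central carbon exceptionally electrophilic. The forecaster expected the two fluorine atoms to make C3 more electrophilic and O5 slightly less nucleophilic, and it concluded that these effects and the methyl group on C9 would roughly cancel. The forecaster reasoned that two pi bonds would be traded for two sigma bonds. It expected the four-membered ring and the lost conjugation of the aryl group with the carbonyl to take back part of that gain, and it judged that the product would still lie below the reactants.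

All energies here need one convention: barriers are counted from the separated molecules; unless something else is named they are given in electronic energy, in the gas phase, at ωB97M-V/def2-TZVP//B3LYP-D3(BJ)/def2-SVP. The calculation finds a barrier of 22.7 kcal/mol in electronic energy above the separated molecules at ωB97M-V/def2-TZVP//B3LYP-D3(BJ)/def2-SVP in the gas phase. The blind forecast of 26.0 kcal/mol for the barrier in electronic energy above the separated molecules at ωB97M-V/def2-TZVP//B3LYP-D3(BJ)/def2-SVP in the gas phase came out 3.3 kcal/mol too high. For the whole step it arrives at a reaction energy of -32.4 kcal/mol in electronic energy between the separate, relaxed molecules of the two sides at ωB97M-V/def2-TZVP//B3LYP-D3(BJ)/def2-SVP in the gas phase. The blind forecast of -15.0 kcal/mol for the reaction energy in electronic energy between the separate, relaxed molecules of the two sides at ωB97M-V/def2-TZVP//B3LYP-D3(BJ)/def2-SVP in the gas phase came out 17.4 kcal/mol too high.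

Back to the saddle point, and to the kinds of energy that can describe it. The first entry on this ladder is a barrier of 24.0 kcal/mol in electronic energy with zero-point energy above the separated molecules at ωB97M-V/def2-TZVP//B3LYP-D3(BJ)/def2-SVP in the gas phase. The next entry is a barrier of 23.4 kcal/mol in enthalpy above the separated molecules at ωB97M-V/def2-TZVP//B3LYP-D3(BJ)/def2-SVP in the gas phase.

The free energy of activation is the difference in Gibbs free energy between the saddle point and its starting state, at a stated temperature and standard state. For this step the ladder continues with a barrier of 36.2 kcal/mol in free energy (harmonic, 1 atm) above the separated molecules at ωB97M-V/def2-TZVP//B3LYP-D3(BJ)/def2-SVP in the gas phase. A different treatment of the low modes gives a barrier of 37.3 kcal/mol in free energy (low modes after Grimme, 1 atm) above the separated molecules at ωB97M-V/def2-TZVP//B3LYP-D3(BJ)/def2-SVP in the gas phase. A change of standard state alone gives a barrier of 34.3 kcal/mol in free energy (harmonic, 1 M) above the separated molecules at ωB97M-V/def2-TZVP//B3LYP-D3(BJ)/def2-SVP in the gas phase. With both changes the entry is a barrier of 35.4 kcal/mol in free energy (low modes after Grimme, 1 M) above the separated molecules at ωB97M-V/def2-TZVP//B3LYP-D3(BJ)/def2-SVP in the gas phase.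

All of these figures share one starting point. The count can also begin at a second zero. From this second zero the calculation arrives at a barrier of 26.8 kcal/mol in electronic energy above the complex of the two partners at ωB97M-V/def2-TZVP//B3LYP-D3(BJ)/def2-SVP in the gas phase. The counterpart on the free-energy side is a barrier of 30.2 kcal/mol in free energy (harmonic, 1 atm) above the complex of the two partners at ωB97M-V/def2-TZVP//B3LYP-D3(BJ)/def2-SVP in the gas phase.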